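Bonds to make, from `[CH2:3]=[O+:6][O-:9].CC[C:8](C)=[CH2:2]>>CC[C@:8]1(C)[CH2:3][O:6][O:9][CH2:2]1`: C3-C8 and O9-C2. As drawn, from left to right, this step is a 1,3-dipolar cycloaddition of a carbonyl oxide to an alkene. On the left, `[CH2:3]=[O+:6][O-:9]` is the carbonyl oxide, a three-atom chain of C3, O6 and O9: C3 is a methylene end double-bonded to O6, with a formal plus on O6 and a formal minus on O9. The alkene `[CH2:2]=[C:8](C)CC` has a methylene end, C2, double-bonded to C8, and C8 carries a methyl group and an ethyl group. On the right stands one neutral molecule, `CC[C:8]1(C)[CH2:3][O:6][O:9][CH2:2]1`, a five-membered cyclic peroxide. Round its ring the atoms run C8, C3, O6, O9, C2. No bond is gone outright on the product side: C3-O6 drops to a single bond, and C8-C2 drops to a single bond. The formal charges on O6 and O9 are gone. Reaction energies are differences between the separate, relaxed molecules of the two sides; both levels are run on one set of geometries, from B3LYP-D3(BJ)/def2-SVP; the energies are electronic, in the gas phase. This step's reaction energy reads -59.3 kcal/mol at B3LYP/def2-SVP and -64.8 kcal/mol at B3LYP-D3(BJ)/def2-SVP; the shift is -5.5 kcal/mol. In this class, with 241 steps counted, the median shift is -5.2 kcal/mol, with eight of ten between -6.5 kcal/mol and -4.5 kcal/mol; this step is among those counted and lies inside that span. For a further step of this class, the class's rule gives its reaction energy at B3LYP-D3(BJ)/def2-SVP as the one at B3LYP/def2-SVP less 5.2 kcal/mol; the margin is 1.3 kcal/mol, that span's farthest reach from its median; it is the shift's spread that the margin measures: how near either level comes to the true value is another matter. Applied to this step, the rule turns -59.3 kcal/mol into -64.5 kcal/mol (less 5.2 kcal/mol); at B3LYP-D3(BJ)/def2-SVP the calculation gives -64.8 kcal/mol, 0.3 kcal/mol away, inside the margin.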